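Let us begin with what the forecaster could see, and what was hidden. It had the two drawn structures, the list of bonds that change, the method and the medium. It had no number from the calculation. You can put yourself in the same seat by looking at `C=[C:4](/[CH:9]=[N:6]\O)[C@H:1](C)O>>C=[C:4]=[CH:9][N:6](O)[CH:1](C)O`.

What do the drawings say? In the reactant `C=[C:4](/[CH:9]=[N:6]\O)[C@H:1](C)O`, C1 carries a methyl group and a hydroxy group and is bonded to C4. In the product `C=[C:4]=[CH:9][N:6](O)[CH:1](C)O`, C1 is bonded to N6. C1-C4 breaks and C1-N6 forms. C4-C9 rises to a double bond, and C9-N6 drops to a single bond. The four reacting atoms, C1, C4, C9 and N6, make a ring of four at the transition state. No bond to hydrogen changes.

How did the reasoning go from there? The forecaster reasoned that a shift of a saturated carbon from one terminus of a three-atom unit to the other should be hard. It reasoned that overlap with both termini would be poor and that pi bonding would be given up at the transition state. The forecaster thought that the hydroxy and methyl groups on the migrating carbon could support an electron-deficient centre there. It thought that the three-atom fragment could carry the matching negative character. The forecaster concluded that this polarity should ease the cost, but it expected charge separation in the gas phase to stay expensive. On position, the forecaster expected the product to lie somewhat above the reactant, so the transition state should not be early, and its guess was central. The forecaster pictured both partial bonds as stretched and alike in length. It expected the bond to nitrogen to be the slightly shorter one because nitrogen was thought to be the smaller partner.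

Now the calculated geometry. The saddle point shows lengths of 2.33 Å for C1-N6 and 2.52 Å for C1-C4 at the transition state.

How far has each bond changed there? A word on definitions: the charges are IAO charges and the bond orders are of Wiberg's kind, in the IAO basis, at B3LYP-D3(BJ)/def2-SVP on the data set's geometries. The calculation gives C1-N6 with a bond order of 0.30 at the transition state and C1-C4 with a bond order of 0.31. On the share of each change: C1-N6 has made 32% of its change in bond order, and C1-C4 has made 69% of its change in bond order. At the transition state, C1-C4 is further along than C1-N6. On average the two forming and breaking bonds stand at 50% of their change in bond order at the transition state. For the charges the calculation gives C1 with a charge of 0.15 e, C4 with a charge of -0.10 e and N6 with a charge of -0.17 e.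

Next you need energies, and with them a convention: barriers are counted from the reactant as the data set optimised it on its own; unless something else is named they are given in electronic energy, in the gas phase, at B3LYP-D3/TZVP. The RGD1 data set gives the energies, at B3LYP-D3/TZVP; ours, on the set's geometries, are the bond orders and charges, at B3LYP-D3(BJ)/def2-SVP; the set assigned the saddle point to this reaction with a trained classifier, and it reports no path followed from it at a DFT level. The calculation gives a barrier of 89.3 kcal/mol in electronic energy at B3LYP-D3/TZVP in the gas phase (above the reactant as the data set optimised it on its own). For the two sides it gives a reaction energy of 27.8 kcal/mol in electronic energy at B3LYP-D3/TZVP in the gas phase (between the molecules of the two sides, each as the data set optimised it on its own). The way back has a reverse barrier in electronic energy at B3LYP-D3/TZVP in the gas phase (above the product as the data set optimised it on its own) that comes to 61.6 kcal/mol.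

Now the verdicts, item by item. On the position of the transition state: the blind forecast that the transition state would be central holds: the saddle point is central. On the forming bond: the blind forecast of 2.05 Å for C1-N6 at the transition state is 0.28 Å shorter than the calculated value. On the breaking bond: the forecast of 2.15 Å for C1-C4 is 0.37 Å shorter than the calculated value. On the barrier: the blind forecast of 45.0 kcal/mol for the barrier in electronic energy at B3LYP-D3/TZVP in the gas phase (above the reactant as the data set optimised it on its own) lies 44.3 kcal/mol under the calculated value.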